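Start with what sits on and next to the reacting atoms, as drawn: `Brc1ccc([N+:4]([CH-:7][CH:8]=[CH2:5])=[CH2:9])cc1>>Brc1ccc([N:4]2[CH:7]=[CH:8][CH2:5][CH2:9]2)cc1`. As drawn, from left to right, this step is a 1,5-electrocyclisation of a C-vinyl azomethine ylide. N4 carries the formal positive charge and three groups: a para-bromophenyl ring on a single bond, the methylene carbon C9 on a double bond, and C7 on a single bond. C7 carries the formal negative charge and one hydrogen, and it links N4 to the vinyl group. That vinyl group is C8, with one hydrogen, doubly bonded to the methylene end C5, with two hydrogens. C9 has two hydrogens as well, so each end of the reacting chain is a methylene carbon. Read along that chain, the atoms run C9, N4, C7, C8, C5. Hydrogen is the one substituent on C5, C7, C8 and C9. The bromine stands para to N4 on the aryl ring and is bonded to none of the reacting atoms.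

Four bonds change along the chain. C9-C5 forms, joining the two methylene ends. N4-C9 drops to a single bond. C8-C5 drops to a single bond. C7-C8 rises to a double bond. The product is neutral, and what is new in it is a five-membered ring of one nitrogen and four carbons. In that ring N4 bears the aryl group on its third single bond, C7 and C8 are the alkene carbons with one hydrogen each, and C5 and C9 each bear two hydrogens. On geometries from B3LYP-D3(BJ)/def2-SVP throughout: electronic energies in the gas phase, with barriers from the reactant at its lowest located minimum. -1.0 kcal/mol: by so much this step's barrier moves from B3LYP/def2-SVP, 9.9 kcal/mol, to B3LYP-D3(BJ)/def2-SVP, 8.9 kcal/mol. Over 49 steps of the class, computed alike, that change has a median of -0.5 kcal/mol; its middle eight tenths run from -1.0 kcal/mol to +0.1 kcal/mol: this step lies at the lower edge of that span. Between B3LYP/def2-SVP and B3LYP-D3(BJ)/def2-SVP the class's median move is small, -0.5 kcal/mol: on a next step of this class computed alike it is the allowance that counts: 0.6 kcal/mol around the barrier at B3LYP/def2-SVP with the median added, as in eight of ten or more of these steps. This step's own sum, 9.4 kcal/mol, misses its barrier at B3LYP-D3(BJ)/def2-SVP by 0.5 kcal/mol: within the allowance; taken as it is, the barrier at B3LYP/def2-SVP misses that at B3LYP-D3(BJ)/def2-SVP by 1.0 kcal/mol; this step is itself among the 49 steps counted.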